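Two bonds have to be made in `Cl[C:8]#[N+:9][O-:4].CS[C:7]1=[CH:1]C(=O)C=CC1=O>>CS[C@@:7]12C(=O)C=CC(=O)[C@@H:1]1[C:8](Cl)=[N:9][O:4]2`: C8-C1 and O4-C7. In the same step, C1-C7 drops to a single bond. As drawn, from left to right, this step is a 1,3-dipolar cycloaddition of a nitrile oxide to an alkene. Partner A is `[O-:4][N+:9]#[C:8]Cl`, which bears O4, C8 and N9, and partner B is `CS[C:7]1=[CH:1]C(=O)C=CC1=O`, which bears C1 and C7.

Now read the surroundings of each reacting atom, as you would at the board. In partner A, C8 carries the chlorine and is drawn with a triple bond to N9, and N9 in turn holds O4. In the product, C8-N9 is drawn as a double bond. In partner B, C7 carries the methylthio group, while C1 carries a hydrogen, and each of these two carbons is joined to a ring carbonyl carbon. The product keeps the six-membered ring of partner B and adds a new five-membered ring, fused along the old double bond.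

So what do you need to ask? How long are the new bonds at the transition state? Does one of them move first? Does charge pass between the partners? And what does the whole thing cost?

Start with the geometry. The optimised transition state has 2.22 Å for C8-C1 and 2.53 Å for O4-C7 at the transition state. Compare C8-C1 measuring 1.52 Å at the product end of the path and O4-C7 measuring 1.46 Å.

How far has each bond come? You need a measure for that: by bond order is meant the Wiberg bond order in the IAO basis, by charge the IAO charge, at B3LYP-D3(BJ)/def2-SVP. The two new bonds show a C8-C1 bond order of 0.26 at the transition state and an O4-C7 bond order of 0.13. C8-C1 has covered 27% of the way to its product bond order, and O4-C7 has covered 13% of the way to its product bond order. What about the sequence along the path? Along the path C8-C1 changes before O4-C7. The path has a single stage. And where does the saddle point lie between the two ends? On average the two forming bonds stand at 20% of their change in bond order at the transition state, and this is an early transition state.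

The bonds already in place deserve a look as well. At the transition state you find a C8-N9 bond order of 2.05 at the transition state, a C1-C7 bond order of 1.49 and an O4-N9 bond order of 1.40.

Does either partner hand electrons to the other? The calculation places a net charge of 0.00 e on partner A at the transition state and a net charge of 0.00 e on partner B at the transition state.

How high is the climb, then? For the energies, the setting, unless another is named: electronic energy with zero-point energy, ωB97M-V/def2-TZVP//B3LYP-D3(BJ)/def2-SVP, the gas phase, with a barrier measured from the complex of the two partners. The calculation gives an 11.3 kcal/mol barrier at ωB97M-V/def2-TZVP//B3LYP-D3(BJ)/def2-SVP in the gas phase, in electronic energy with zero-point energy, above the complex of the two partners. And where does the step end? It ends at a -41.7 kcal/mol reaction energy at ωB97M-V/def2-TZVP//B3LYP-D3(BJ)/def2-SVP in the gas phase, in electronic energy with zero-point energy, between the minima at the two ends of the path.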